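`CCOC(=O)C(C)(C)[C:8]#[CH:9].C[S:1][OH:3]`

Notes for later, on a small one. Three bonds to deal with: C9-H3 and C8-S1 have to be made and O3-H3 has to be broken, in `CCOC(=O)C(C)(C)[C:8]#[CH:9].C[S:1][OH:3]>>CCOC(=O)C(C)(C)[C:8](=[CH2:9])[S@:1](C)=[O:3]`.

As drawn, from left to right, this step is a syn addition of a sulfenic acid to an alkyne over five centres, giving the vinyl sulfoxide.

Reading the left side: C9 is the terminal alkyne carbon and carries a hydrogen of its own, while C8 is bonded to a carbon that bears two methyl groups and the ethyl ester group. In the partner, S1 carries a methyl group and O3, and O3 carries H3. On the right, the former H3 is bonded to C9, and S1 is bonded to C8 and still holds its methyl group and O3. C9-C8 is drawn triple on the left and double on the right, and S1-O3 goes from single to double. The terminal carbon ends up as a methylene end, with sulfur on the inner carbon.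

The saddle point and the minima on both sides were optimised at B3LYP-D3(BJ)/def2-SVP; every other level here is a single point on those geometries. How high is the barrier at the level of the geometries? What do the other levels give for this same saddle point, and how large is each shift against the geometries' own level? What is the reaction energy at each?

The convention for what comes next: here the level is B3LYP-D3(BJ)/def2-SVP in the gas phase, energies are told in electronic energy and a barrier is measured from the separated molecules, save where something else is named.

For the geometries' own level, the calculation gives a 3.9 kcal/mol barrier above the separated molecules, in electronic energy at B3LYP-D3(BJ)/def2-SVP in the gas phase. The whole step carries a reaction energy that comes to -29.8 kcal/mol between the separate, relaxed molecules of the two sides, in electronic energy at B3LYP-D3(BJ)/def2-SVP in the gas phase.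

The next single point keeps the functional of the optimisation and changes the basis set. The step now shows a 6.5 kcal/mol barrier above the separated molecules, in electronic energy at B3LYP-D3(BJ)/def2-TZVP//B3LYP-D3(BJ)/def2-SVP in the gas phase. In electronic energy in the gas phase, the change from B3LYP-D3(BJ)/def2-SVP to B3LYP-D3(BJ)/def2-TZVP//B3LYP-D3(BJ)/def2-SVP raises the barrier, counted from the separated molecules, by 2.6 kcal/mol. The whole step now carries a reaction energy that comes to -32.8 kcal/mol between the separate, relaxed molecules of the two sides, in electronic energy at B3LYP-D3(BJ)/def2-TZVP//B3LYP-D3(BJ)/def2-SVP in the gas phase.

The last single point changes both the functional and the basis set. The saddle point comes with a 13.3 kcal/mol barrier above the separated molecules, in electronic energy at B3LYP/6-31G(d)//B3LYP-D3(BJ)/def2-SVP in the gas phase. In electronic energy in the gas phase, the change from B3LYP-D3(BJ)/def2-SVP to B3LYP/6-31G(d)//B3LYP-D3(BJ)/def2-SVP raises the barrier, counted from the separated molecules, by 9.4 kcal/mol. The whole step ends on a reaction energy that comes to -23.4 kcal/mol between the separate, relaxed molecules of the two sides, in electronic energy at B3LYP/6-31G(d)//B3LYP-D3(BJ)/def2-SVP in the gas phase.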